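`C[C:8](=O)[O:5][C@@H:3](C)[C@H:1](N)O`

The bonds of this step change in a ring of four reacting atoms at the saddle point, C1, C3, O5 and C8, and the reaction as drawn is `C[C:8](=O)[O:5][C@@H:3](C)[C@H:1](N)O>>C[CH:3]=[O:5].C[C:8](=O)[C@H:1](N)O`. In this step, as in every member of its class, a carbon-carbon bond forms, a carbon-carbon bond breaks, a carbon-oxygen bond breaks and a carbon-oxygen single bond becomes a double bond; the members are steps that start from one molecule, all from two public data sets and recomputed here. In the steps of one class the same bonds change and the same ones share an atom; the members have at most 10 non-hydrogen atoms.

The starting material is a single molecule, an acetate ester of a secondary alcohol. Its acyl carbon C8 carries a methyl group and a carbonyl oxygen, and the ester oxygen O5 joins it to C3. C3 is a stereocentre with a methyl group and one hydrogen, and it is bonded to C1. C1 is a second stereocentre, with an amino group, a hydroxyl group and one hydrogen. C1 and C8 share no bond in the reactant: three bonds separate them, through C3 and O5.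

In this one step, the C1-C8 bond forms, the C1-C3 bond breaks and the C8-O5 bond breaks. The C3-O5 bond rises to a double bond. Two molecules come out. One is acetaldehyde, in which C3 now bears the methyl group, one hydrogen and the double bond to O5, and has lost its stereo mark. The other is a ketone, in which the new bond links the carbonyl carbon C8 directly to C1.

In this class one molecule passes through the saddle point; its barriers here are measured from the minimum at the reactant end of the path, at B3LYP-D3(BJ)/def2-SVP, on that level's own geometries and harmonic frequencies, the gas ideal at 1 atm, 298.15 K. A Gibbs free energy of activation adds to the electronic barrier the changes in zero-point energy, thermal enthalpy and, times minus the temperature, entropy. This step's barrier is 91.5 kcal/mol in electronic energy and 89.0 kcal/mol in free energy: a correction of -2.5 kcal/mol. The class is counted over 101 steps: their median correction is -2.6 kcal/mol, and four in five of them fall between -4.7 kcal/mol and -1.3 kcal/mol; the step told here lies inside that range. An estimate for a further step of the class: its electronic barrier with 2.6 kcal/mol taken off, give or take 2.1 kcal/mol; at least four counted steps in five bear that out. The rule's answer for this step is 88.9 kcal/mol, the calculated barrier 89.0 kcal/mol; they part by 0.1 kcal/mol: inside the margin.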